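Two bonds have to be made, and the drawing names them: in `c1ccc([N-:9][N+:1]#[CH:8])cc1.C[C:7]#[C:3]c1ccoc1>>C[c:7]1[n:9](-c2ccccc2)[n:1][cH:8][c:3]1-c1ccoc1`, C8-C3 forms and N9-C7 forms. What do these atoms carry at the start? In `[CH:8]#[N+:1][N-:9]c1ccccc1`, N9 bears the phenyl ring and a formal negative charge, N1 bears a formal positive charge, and C8 is the carbon with one hydrogen, triply bonded to N1. In `C[C:7]#[C:3]c1ccoc1`, C7 bears the methyl group, C3 bears the furan ring, and a triple bond joins the two. N9 is already joined to N1, and N1 to C8, so the two new bonds close a ring of five atoms: C3, C7, N9, N1 and C8. Both C8-N1 and C3-C7, drawn triple on the left, stand as ring bonds on the right.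

The step drawn here, read from left to right, is a 1,3-dipolar cycloaddition of a nitrile imine to an alkyne.

Three things remain open. How high is the barrier, and measured from what? Does that figure stay put when the energy is evaluated another way on the same structures? And where does the step end?

A height means something only once its terms are fixed: what follows is electronic energy at ωB97M-V/def2-TZVP on geometries from B3LYP-D3(BJ)/def2-SVP in the gas phase wherever nothing else is named, with each barrier counted from the separated molecules. With those terms in place, the saddle point carries a barrier in electronic energy above the separated molecules at ωB97M-V/def2-TZVP//B3LYP-D3(BJ)/def2-SVP in the gas phase that comes to 10.4 kcal/mol.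

That is one figure from one method, and a sceptic wants the others beside it. The test is to keep the structures and exchange the energy evaluation: one set of structures, the saddle point and the minima on both sides as optimised at B3LYP-D3(BJ)/def2-SVP, gives a barrier in electronic energy above the separated molecules in the gas phase of 7.4 kcal/mol at B3LYP-D3(BJ)/def2-SVP, 13.5 kcal/mol at B3LYP/6-31G(d), 10.2 kcal/mol at M06-2X/6-311+G(d,p), 10.1 kcal/mol at ωB97X-D/def2-SVP and 10.4 kcal/mol at ωB97M-V/def2-TZVP.

What has to be known next is the size of each shift against the level that produced the geometries. Taking the entries in turn, in electronic energy in the gas phase, the change from B3LYP-D3(BJ)/def2-SVP to B3LYP/6-31G(d)//B3LYP-D3(BJ)/def2-SVP raises the barrier, counted from the separated molecules, by 6.1 kcal/mol. Next in the row, in electronic energy in the gas phase, the change from B3LYP-D3(BJ)/def2-SVP to M06-2X/6-311+G(d,p)//B3LYP-D3(BJ)/def2-SVP raises the barrier, counted from the separated molecules, by 2.8 kcal/mol. And for the remaining entry, in electronic energy in the gas phase, the change from B3LYP-D3(BJ)/def2-SVP to ωB97X-D/def2-SVP//B3LYP-D3(BJ)/def2-SVP raises the barrier, counted from the separated molecules, by 2.7 kcal/mol.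

Now the end of the path. The product `C[c:7]1[c:3](-c2ccoc2)[cH:8][n:1][n:9]1-c1ccccc1` holds the methyl group on C7, the phenyl ring on N9, the furan ring on C3 and a hydrogen on C8. How much energy lies between the two ends?

The step shows a reaction energy of -95.2 kcal/mol in electronic energy between the minima at the two ends of the path at B3LYP-D3(BJ)/def2-SVP in the gas phase.

The calculation gives a reaction energy of -100.7 kcal/mol in electronic energy between the minima at the two ends of the path at ωB97M-V/def2-TZVP//B3LYP-D3(BJ)/def2-SVP in the gas phase.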